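The bonds that have to be made and broken are named by the atom labels of the reaction `N/[CH:1]=[C:2](/O)C[C:6](=O)[OH:4]>>N[CH:1]([OH:4])[C:2]1(O)C[C:6]1=O`. A carbon-carbon bond forms, a carbon-oxygen bond forms, a carbon-oxygen bond breaks and a carbon-carbon double bond becomes a single bond: this pattern the step shares with the other members of its class, steps that start from one molecule, all from a public data set, all recomputed alike. The sorting looks at the changing bonds and at which of them share an atom, at nothing beyond in the molecule; the members hold up to 10 non-hydrogen atoms. The reactant is an open chain of four carbon atoms. C1 carries an amino group and one hydrogen and is double-bonded to C2. C2 carries a hydroxyl group and is joined through a methylene carbon to C6. C6 is the carbon of a carboxylic acid group, with a carbonyl oxygen and the hydroxyl oxygen O4. The two new bonds are C6-C2 and C1-O4: C6-C2 forms across the methylene carbon, and C1-O4 forms between the amino-bearing carbon and the acid's hydroxyl oxygen. C6-O4 breaks, and C2-C1 drops to a single bond. At the saddle point the reacting atoms form a ring of four atoms. The product holds a ring of three carbon atoms, a cyclopropanone made up of C2, the methylene carbon and C6. In it C6 is a ketone carbon, C2 bears a hydroxyl group and the exocyclic C1, and C1 bears the amino group, one hydrogen and O4 as a hydroxyl group. The geometries come from B3LYP-D3(BJ)/def2-SVP; the barriers, electronic energies in the gas phase, count from the minimum at the reactant end of the path. At B3LYP/def2-SVP this step's barrier is 81.5 kcal/mol, at B3LYP-D3(BJ)/def2-SVP 81.3 kcal/mol: a move by -0.2 kcal/mol. For that change the class's median is -0.6 kcal/mol over 125 steps computed alike; eight of ten lie between -1.5 kcal/mol and +0.1 kcal/mol; this step lies inside that span. A median move of -0.6 kcal/mol is less than the scatter around it: the allowance counts for more than the median; take the barrier at B3LYP/def2-SVP of a next step computed alike and add the median of its class; the barrier at B3LYP-D3(BJ)/def2-SVP should lie within 0.9 kcal/mol of that: eight of ten or more of the counted steps lay inside. With nothing added this step's barriers at B3LYP/def2-SVP and at B3LYP-D3(BJ)/def2-SVP lie 0.2 kcal/mol apart; once the median is added the distance is 0.4 kcal/mol (the sum: 80.9 kcal/mol): within the allowance; here the barrier at B3LYP/def2-SVP taken as it is lies nearer than the sum. This step is itself among the 125 steps counted.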